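`CC(=O)OC[C:8]1([N+:4](=[O:2])[O-:6])CCCC[CH2:3]1>>CC(=O)OC[C:8]1=[CH:3]CCCC1.[N:4](=[O:2])[OH:6]`

`CCOC(=O)[C:8]1([N+:4](=[O:2])[O-:6])CCCC[CH2:3]1>>CCOC(=O)[C:8]1=[CH:3]CCCC1.[N:4](=[O:2])[OH:6]`

Read from left to right, both reactions drawn here are of one class: each is a five-centre loss of nitrous acid from a nitroalkane.

Both reactions start from a cyclohexane ring with a nitro group on one ring carbon, and the six-membered carbon ring stays intact in both. The carbon that bears the nitro group is C8, which carries no hydrogen: its four bonds go to N4, to two ring carbons and to the varied group. Its ring neighbour C3 is a methylene carbon and carries H3. N4 is bonded to O2 and O6, with the formal positive charge on N4 and the formal negative charge on O6. In both reactions the same bonds change: H3-O6 forms, H3-C3 breaks and C8-N4 breaks, while C3-C8 rises to a double bond. The one group that is changed stands directly on C8, an atom at which a bond breaks. In the acetoxymethyl member, that group is a methylene carbon bonded to the oxygen of an acetate ester. In the ethoxycarbonyl member, it is an ethyl ester whose carbonyl carbon is bonded to C8 itself. Each reaction gives two products: nitrous acid, which holds N4, O2, O6 and H3, and a cyclohexene that keeps the varied group on C8, at one end of the C3-C8 double bond.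

No lower barrier is named where the two lie within 1.0 kcal/mol; every barrier below is computed at B3LYP-D3(BJ)/def2-SVP in the gas phase; no structure is optimised anew for the other kind of energy: geometries and harmonic frequencies are those of B3LYP-D3(BJ)/def2-SVP; a barrier means, for both members, the height above the reactant at its lowest located minimum; zero-point-corrected means that the zero-point energy of the harmonic vibrations is added to the electronic energy.

In electronic energy the barrier is 44.7 kcal/mol for the acetoxymethyl member and 41.5 kcal/mol for the ethoxycarbonyl member; the gap is 3.2 kcal/mol, and the lower barrier is the ethoxycarbonyl member's.

The barriers in the zero-point-corrected energy are 39.5 kcal/mol for the acetoxymethyl member and 36.4 kcal/mol for the ethoxycarbonyl member, a gap of 3.1 kcal/mol with the ethoxycarbonyl member as the lower.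

From electronic energy to the zero-point-corrected energy the acetoxymethyl member's barrier moves by -5.2 kcal/mol and the ethoxycarbonyl member's by -5.1 kcal/mol: the gap (the ethoxycarbonyl member's barrier less the acetoxymethyl member's) goes from -3.2 kcal/mol to -3.1 kcal/mol and so moves by 0.1 kcal/mol.

With 88 pairs of 93 reactions of this class counted, by size, the median move is 5.2 kcal/mol for a barrier and 0.2 kcal/mol for a gap, and eight gaps of ten move by 0.3 kcal/mol or less; taken over the 46 pairs whose gap is called in electronic energy: the same order in the zero-point-corrected energy in 45, the other order in none, too close to call in 1; this pair is one of those counted.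

Where a further pair of the class comes in, the gap in the zero-point-corrected energy is usually found within 0.3 kcal/mol of the gap in electronic energy; a barrier by itself moves by 5.2 kcal/mol in the median, at least twice as far as a gap (0.2 kcal/mol); the 0.3 kcal/mol comes from the spread of the gaps' moves and says nothing of the error of the harmonic treatment.

Worked on this pair: a move of 0.1 kcal/mol, within the allowance of 0.3 kcal/mol; and the order stands: the lower barrier is the ethoxycarbonyl member's in electronic energy and in the zero-point-corrected energy.

How often such an estimate holds was counted on some computed cases of the class; for further cases it may hold less often.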